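Here is the step as drawn, so start by looking at what sits on each reacting atom: `C/[CH:1]=[N+:6](/C)[O-:4].C[C:9](C)=[CH:7]CC#N>>C[C@H:1]1[N:6](C)[O:4][C:9](C)(C)[C@@H:7]1CC#N`. What do you see on the left? C1 carries a methyl group and one hydrogen and is double-bonded to N6, and N6 carries a methyl group of its own and O4. The formal charges are plus on N6 and minus on O4. And on the alkene? C9 carries two methyl groups, while its partner C7 carries one hydrogen and a cyanomethyl group.

What has to change to reach the product? C1-C7 forms and O4-C9 forms. C1-N6 drops to a single bond, and C7-C9 drops to a single bond. You can trace the new ring in the product through C1, N6, O4, C9 and C7, which makes five atoms.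

The step drawn here, read from left to right, is a 1,3-dipolar cycloaddition of a nitrone to an alkene.

The saddle point and the minima on both sides were optimised at B3LYP-D3(BJ)/def2-SVP, and the optimised transition state has the endo shape, with cyanomethyl as the reference group. Every other level you meet here is a single point on those geometries. So two questions are open. How high is the barrier at each level? And how far do the numbers differ from one level to the next?

The setting, unless another is named: electronic energy, B3LYP-D3(BJ)/def2-SVP, the gas phase, with a barrier measured from the separated molecules. The geometry's own level gives you an 8.9 kcal/mol barrier at B3LYP-D3(BJ)/def2-SVP in the gas phase, in electronic energy, above the separated molecules. Now keep the functional and take another basis set, and you have a 9.1 kcal/mol barrier at B3LYP-D3(BJ)/6-31G(d)//B3LYP-D3(BJ)/def2-SVP in the gas phase, in electronic energy, above the separated molecules. What about another functional on the original basis set? That single point brings an 8.2 kcal/mol barrier at PBE0-D3(BJ)/def2-SVP//B3LYP-D3(BJ)/def2-SVP in the gas phase, in electronic energy, above the separated molecules. Stay with that functional, take the remaining basis set, and you arrive at a 13.6 kcal/mol barrier at PBE0-D3(BJ)/def2-TZVP//B3LYP-D3(BJ)/def2-SVP in the gas phase, in electronic energy, above the separated molecules.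

What about the product end of the step? Take the levels in the same order. The geometry's own level has a -30.7 kcal/mol reaction energy at B3LYP-D3(BJ)/def2-SVP in the gas phase, in electronic energy, between the separate, relaxed molecules of the two sides. The other basis set with the same functional has a -31.7 kcal/mol reaction energy at B3LYP-D3(BJ)/6-31G(d)//B3LYP-D3(BJ)/def2-SVP in the gas phase, in electronic energy, between the separate, relaxed molecules of the two sides. The other functional brings a -37.1 kcal/mol reaction energy at PBE0-D3(BJ)/def2-SVP//B3LYP-D3(BJ)/def2-SVP in the gas phase, in electronic energy, between the separate, relaxed molecules of the two sides. The remaining level brings a -31.3 kcal/mol reaction energy at PBE0-D3(BJ)/def2-TZVP//B3LYP-D3(BJ)/def2-SVP in the gas phase, in electronic energy, between the separate, relaxed molecules of the two sides.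

Now set each barrier beside the one from the geometry's own level. How large is each shift? Begin with the basis set swap: in electronic energy in the gas phase, the change from B3LYP-D3(BJ)/def2-SVP to B3LYP-D3(BJ)/6-31G(d)//B3LYP-D3(BJ)/def2-SVP moves the barrier, counted from the separated molecules, by 0.2 kcal/mol: the two values count as about the same. Next comes the other functional: in electronic energy in the gas phase, the change from B3LYP-D3(BJ)/def2-SVP to PBE0-D3(BJ)/def2-SVP//B3LYP-D3(BJ)/def2-SVP moves the barrier, counted from the separated molecules, by 0.7 kcal/mol: the two values count as about the same. And for the level that differs in both functional and basis set, in electronic energy in the gas phase, the change from B3LYP-D3(BJ)/def2-SVP to PBE0-D3(BJ)/def2-TZVP//B3LYP-D3(BJ)/def2-SVP raises the barrier, counted from the separated molecules, by 4.7 kcal/mol.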